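Notes to self on `C[c:2]1o[c:1](N)[cH:6][c:8]1C>>C[C:2]12O[C:1]1(N)[CH:6]=[C:8]2C`. Start with the substituents. The reactant `C[c:8]1[cH:6][c:1](N)o[c:2]1C` is a five-membered ring holding one oxygen. C1 and C2 are the two carbons next to that oxygen. C1 carries the amino group, C2 a methyl group. C8, next to C2, carries the other methyl group, and C6 has only a hydrogen and sits between C1 and C8.

In the product `C[C:8]1=[CH:6][C:1]2(N)O[C:2]12C` the two carbons flanking the oxygen are joined directly: C1-C2 forms. That new link gives a three-membered ring of C1, C2 and the oxygen, and a four-membered ring of C1, C2, C8 and C6, the two sharing the C1-C2 edge. As drawn, C1-C6 drops to a single bond, C2-C8 drops to a single bond, and C8-C6 rises to a double bond. At the saddle point C1 and C2 form a ring of three atoms with the spectator oxygen, while the bonds that change make up the four-membered ring of C1, C2, C8 and C6.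

The saddle point and the minima on both sides were optimised at B3LYP-D3(BJ)/def2-SVP; the other levels are single points on those geometries. Questions to keep open: how high is the barrier, and how much does the number move when the level is changed?

Convention for these notes: what follows is electronic energy at B3LYP-D3(BJ)/def2-SVP in the gas phase wherever nothing else is named, with each barrier counted from the minimum at the reactant end of the path.

For the climb from the five-membered ring, the calculation gives a barrier of 88.1 kcal/mol in electronic energy above the minimum at the reactant end of the path at B3LYP-D3(BJ)/def2-SVP in the gas phase. With the same functional and basis set but the dispersion term left off, the calculation gives a barrier of 88.3 kcal/mol in electronic energy above the minimum at the reactant end of the path at B3LYP/def2-SVP//B3LYP-D3(BJ)/def2-SVP in the gas phase. With the other functional and its own basis set, the calculation gives a barrier of 86.2 kcal/mol in electronic energy above the minimum at the reactant end of the path at ωB97M-V/def2-TZVP//B3LYP-D3(BJ)/def2-SVP in the gas phase.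

Now the energy of the bicyclic product against the starting ring. At the geometry's own level the calculation gives a reaction energy of 68.4 kcal/mol in electronic energy between the minima at the two ends of the path at B3LYP-D3(BJ)/def2-SVP in the gas phase. Next comes a reaction energy of 68.2 kcal/mol in electronic energy between the minima at the two ends of the path at B3LYP/def2-SVP//B3LYP-D3(BJ)/def2-SVP in the gas phase. The remaining level gives a reaction energy of 62.5 kcal/mol in electronic energy between the minima at the two ends of the path at ωB97M-V/def2-TZVP//B3LYP-D3(BJ)/def2-SVP in the gas phase.

Then the shifts in the barrier, same order of levels. According to the calculation, going from B3LYP-D3(BJ)/def2-SVP to B3LYP/def2-SVP//B3LYP-D3(BJ)/def2-SVP, in electronic energy in the gas phase, moves the barrier, counted from the minimum at the reactant end of the path, by 0.2 kcal/mol, which counts as about the same. According to the calculation, going from B3LYP-D3(BJ)/def2-SVP to ωB97M-V/def2-TZVP//B3LYP-D3(BJ)/def2-SVP, in electronic energy in the gas phase, lowers the barrier, counted from the minimum at the reactant end of the path, by 1.9 kcal/mol.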